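`CS(=O)(=O)/[CH:7]=[CH:10]/C.CC(C)[C:2](=[O:6])[O:1][OH:3]>>CS(=O)(=O)[C@H:7]1[C@H:10](C)[O:3]1.CC(C)[C:2]([OH:6])=[O:1]`

`C/[CH:10]=[CH:7]/CO.CC(C)[C:2](=[O:6])[O:1][OH:3]>>C[C@H:10]1[C@H:7](CO)[O:3]1.CC(C)[C:2]([OH:6])=[O:1]`

The two reactions shown share their class: either one, taken from left to right as drawn, is an epoxidation of an alkene by a peracid (the Prilezhaev reaction).

The single change between the two structures lies on C7: the methylsulfonyl member has a methylsulfonyl group there, the hydroxymethyl member a hydroxymethyl group. In the methylsulfonyl member, sulfur is the atom bonded to C7; in the hydroxymethyl member it is the methylene carbon, which carries the hydroxyl oxygen. On the left-hand side of each reaction stand two molecules: an alkene whose double bond joins C7 and C10, and a peracid in which C2 has a double bond to O6 and a single bond to O1, with O1 bonded to O3 and O3 to H3. On the right-hand side stand an epoxide, a three-membered ring of C7, C10 and O3, and a carboxylic acid in which C2 has a double bond to O1 and a single bond to the hydroxyl group of O6 and the former H3. In both reactions the right-hand side has three new bonds: C10-O3, C7-O3 and H3-O6. O3-H3 and O3-O1 are gone. C10-C7 drops to a single bond, C2-O6 drops to a single bond, and O1-C2 rises to a double bond. The changed group sits directly on C7, an atom whose bonds change: an alkene carbon on the left-hand side, a ring carbon on the right-hand side.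

Structures are not part of the comparison: reactants and products are the gas-phase ones in both media; the reaction energies compared are electronic ones, from the single level B3LYP-D3(BJ)/def2-SVP; reaction energies are ranked with their signs, the more negative being the lower, and not ranked at 1.0 kcal/mol or less apart; either member's reaction energy is a difference between the separate, relaxed molecules of the two sides: right-hand side less left-hand side. The methylsulfonyl member's reaction energy in the gas phase amounts to -48.0 kcal/mol, the hydroxymethyl member's to -52.4 kcal/mol; the difference comes to 4.4 kcal/mol, and the lower value belongs to the hydroxymethyl member. In a conductor-like polarizable continuum model of acetonitrile the reaction energy of the methylsulfonyl member is -48.8 kcal/mol and that of the hydroxymethyl member -53.9 kcal/mol, so that the hydroxymethyl member lies 5.1 kcal/mol lower. The difference, the hydroxymethyl member's reaction energy less the methylsulfonyl member's, is itself a reaction energy: that of a formal exchange, the hydroxymethyl member's reaction run forwards and the methylsulfonyl member's run backwards. Putting the conductor-like model of acetonitrile in place of the gas phase shifts the methylsulfonyl member's reaction energy by -0.8 kcal/mol and the hydroxymethyl member's by -1.5 kcal/mol; that takes the difference from -4.4 kcal/mol to -5.1 kcal/mol: a change of 0.7 kcal/mol. For 570 pairs from 412 reactions of the class, the median shift of a reaction energy is 2.7 kcal/mol in size, the median change of a difference 0.3 kcal/mol; eight in ten differences change by 0.8 kcal/mol or less; 314 pairs can be ranked in the gas phase, and in the conductor-like model of acetonitrile the ranking is unchanged in 288, reversed in none and lost, as too close, in 26; this pair is part of that count. For one more pair from the class, carry the difference in the gas phase over unchanged; eight times out of ten the difference in the conductor-like model of acetonitrile lies within 0.8 kcal/mol of that; the lower member stays the lower in 288 of 314 pairs that can be ranked; for a single reaction energy the median shift is 2.7 kcal/mol, two times the difference's 0.3 kcal/mol or more; what is measured is the change of medium, not the error of the continuum model. In this pair the difference changes by 0.7 kcal/mol, within the rule's 0.8 kcal/mol; the ranking is the same both times: the hydroxymethyl member lies lower in the gas phase and in the conductor-like model of acetonitrile.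

How often such an estimate holds was counted on some computed cases of the class; for further cases it may hold less often.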